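How high is the barrier to turning one aromatic ring against its neighbour, and how do the barriers of these three molecules rank? The origin of both geometries and energies is OrbMol v2 (a neural network potential). The answer begins with the drawings: in each of them, find the bond between the two rings, then read the four atoms that flank it and note what each of them carries.

The first drawing is `CN(C)C1CCN(C(=O)[CH2:6][n:4]2c3cc(-c4noc(=O)[nH]4)ccc3[c:8](C3CCCCC3)[c:3]2-[c:5]2[cH:1]ccc[c:7]2F)CC1`, compound P. An indole is joined through C3 to a fluorophenyl ring at C5; the indole also carries a cyclohexyl ring, an oxadiazolone ring on its benzene ring, and an amide side chain that ends in a piperidine with a dimethylamino group. Around C3-C5 of compound P, N4 bears a methylene carbon, C8 bears a branched alkyl carbon, C7 bears a fluorine and C1 bears a hydrogen.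

The second drawing is `CCOc1nc[cH:16][c:9](-[c:10]2[c:12]([F:15])ccc[cH:14]2)[c:13]1CNS(=O)(=O)c1cc(C(F)(F)F)cc(C(F)(F)F)c1`, compound Q. A pyridine ring with an ethoxy group is joined through C9 to a fluorophenyl ring at C10, and a side chain leads through a sulfonamide to a phenyl ring with trifluoromethyl groups. Around C10-C9 of compound Q, C12 bears a fluorine, C14 bears a hydrogen, C13 bears a methylene carbon and C16 bears a hydrogen.

The third drawing is `COc1ccc(Cn2cc(CO[CH2:21][c:18]3n4ccccc4[n:19][c:17]3-[c:22]3[cH:20]ccc[c:24]3F)nn2)cc1`, compound R. A fused imidazopyridine, its rings sharing a bridgehead nitrogen, is joined through C17 to a fluorophenyl ring at C22, and an ether side chain leads to a triazole ring and on to a methoxybenzyl group. Of the four atoms beside the axis of compound R, C18 bears a methylene carbon, N19 is bare, C24 bears a fluorine and C20 bears a hydrogen.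

Each shows the passage of two joined aromatic rings through a common plane. Which atoms pass which on the way? Going through the plane brings N4 of compound P past C1 and C8 past C7. At the top of the barrier C12 of compound Q faces C16 and C14 faces C13. In the flat form of compound R C18 lines up with C20, and N19 with C24.

How far does each axis turn? The twist about C3-C5 of compound P goes from about 65° in the starting form to 8° at the top of the barrier and to about 60° in the final form. The twist of one ring against the other of compound Q moves from about 55° through 9° at the top of the barrier to about 75°. In the starting form the twist of one ring against the other of compound R is about 45°, at the top of the barrier 12°, in the final form about 65°.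

What contact forms at the transition state in each case? Where N4 of compound P passes C1, H6···H1 closes to 1.98 Å at the top of the barrier. At the top of the barrier, where C12 of compound Q meets C16, F15···H16 is down to 1.97 Å. At the top of the barrier, where C18 of compound R meets C20, H21···H20 is down to 1.96 Å. The potential approximates ωB97M-V in def2-TZVPD.

Now for the energies the question asks for. The scale is gas-phase electronic energy, from the first minimum. The calculation returns a climb of 21.1 kcal/mol to the saddle point for compound P, alongside a 12.7 kcal/mol barrier for compound Q. The last of the three is a saddle point 5.8 kcal/mol above the start for compound R. One starting conformer of each molecule was followed.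

Each turn then descends to a second minimum, counted from the same zero. The end of compound P lies 1.7 kcal/mol above the start. The step of compound Q ends 1.8 kcal/mol above its start. The second minimum of compound R sits 2.1 kcal/mol above the first. Each molecule has one located saddle point here, and others may exist.

With the three barriers side by side, the sequence the question asks for can be stated. From the lowest barrier to the highest the order is compound R, compound Q, compound P. One remark completes the answer. These are different molecules, so a gap in barrier need not come from the axis alone.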